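`C=C[C:2]#[N+:9][O-:6].O=C1C=CC(=O)[CH:5]=[C:8]1Cl`

As drawn, an ethenyl group sits on C2 of the nitrile oxide; C2 is triple-bonded to N9, which carries a formal positive charge, and N9 is bonded to O6, which carries a formal negative charge. The reaction reads `C=C[C:2]#[N+:9][O-:6].O=C1C=CC(=O)[CH:5]=[C:8]1Cl>>C=C[C:2]1=[N:9][O:6][C@:8]2(Cl)C(=O)C=CC(=O)[C@H:5]12`.

The step drawn here, read from left to right, is a 1,3-dipolar cycloaddition of a nitrile oxide to an alkene.

The alkene partner, `O=C1C=CC(=O)[C:8](Cl)=[CH:5]1`, is a six-membered ring with two ketone carbonyl groups at opposite positions. One of its two carbon-carbon double bonds joins C5 and C8. C8 bears the chlorine and C5 a hydrogen, and each of the two is bonded to one of the ring's carbonyl carbons. The nitrile oxide, `C=C[C:2]#[N+:9][O-:6]`, brings the three atoms C2, N9 and O6 to the reaction, and the alkene brings two. The product side is one molecule, `C=C[C:2]1=[N:9][O:6][C@:8]2(Cl)C(=O)C=CC(=O)[C@H:5]12`. In it, C2-C5 is a new bond and O6-C8 is a new bond. C2-N9, triple on the left, is drawn double on the right, and C5-C8 drops to a single bond. The formal charges on N9 and O6 are gone. C2, N9, O6, C8 and C5 make a five-membered ring, fused to the six-membered ring along C5-C8. C8 holds the chlorine, O6, C5 and a carbonyl carbon, and C5 and C8 are both drawn as stereocentres.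

The energies are electronic, in the gas phase; reaction energies are differences between the separate, relaxed molecules of the two sides; one set of geometries, optimised at B3LYP-D3(BJ)/def2-SVP, serves both levels. This step's reaction energy reads -36.5 kcal/mol at B3LYP-D3(BJ)/def2-SVP and -44.0 kcal/mol at ωB97M-V/def2-TZVP: the reaction energy shifts by -7.5 kcal/mol. Over 1,539 counted steps of this class, the same change of level shifts the reaction energy by -7.2 kcal/mol in the median, by -9.6 kcal/mol to -5.8 kcal/mol in eight of ten; this step, one of those counted, lies inside that span. As to a further step of the class, the estimate of the reaction energy at ωB97M-V/def2-TZVP is the value at B3LYP-D3(BJ)/def2-SVP less 7.2 kcal/mol, give or take 2.4 kcal/mol, as far as that span reaches from the median; such a margin covers the move from one level to the other and says nothing of the error left at the second. Applied to this step, the rule turns -36.5 kcal/mol into -43.7 kcal/mol (less 7.2 kcal/mol), against -44.0 kcal/mol at ωB97M-V/def2-TZVP, a gap of 0.3 kcal/mol, inside the margin.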